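Start with the reacting atoms of `CO[C@@:2]12[CH:4]=[CH:8][C@@H:3]([O:6][C:9]1=O)[C:5](C)=[CH:7]2>>CO[c:2]1[cH:4][cH:8][cH:3][c:5](C)[cH:7]1.O=[C:9]=[O:6]`. C2 is a bridgehead carbon that carries a methoxy group, and C3, the other bridgehead, carries a hydrogen. Three two-atom bridges join them. One is C4-C8, drawn as a double bond with a hydrogen on each carbon. Another is C7-C5, also drawn double, and here the methyl group sits on C5, right next to C3. The third bridge is the ester group: C9, which carries the carbonyl oxygen, is bonded to C2, and O6 is bonded to C3.

As drawn, from left to right, this step is a retro-Diels-Alder loss of carbon dioxide from the bicyclic adduct of a 2-pyrone and an alkyne.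

Reading across the arrow, two bonds break, C2-C9 and C3-O6. C9 and O6 leave with the carbonyl oxygen as the small molecule `O=[C:9]=[O:6]`, and O6-C9 rises to a double bond there. The six carbons C2, C4, C8, C3, C5 and C7 remain as one ring, `CO[c:2]1[cH:4][cH:8][cH:3][c:5](C)[cH:7]1`, with the methoxy group still on C2 and the methyl group still on C5.

Throughout, energies are given in electronic energy at B3LYP-D3(BJ)/def2-SVP in the gas phase, unless something else is named, and a barrier is counted from the minimum at the reactant end of the path. In the same way, bond orders are Wiberg bond orders in the IAO basis.

The bonds to read along the path are C2-C9 and C3-O6, the two links that hold the ester bridge to the carbon ring. In the calculation, at 4% of the stretch of the path in which the bonds change the electronic energy at B3LYP-D3(BJ)/def2-SVP in the gas phase is 3.9 kcal/mol above the minimum at the reactant end of the path, with C2-C9 at 1.61 Å (bond order 0.82), C3-O6 at 1.59 Å (0.81).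

With both links of that bridge in view, where on the path does the transition state lie? The transition state lies at 33% of the stretch of the path in which the bonds change. The path has a single stage.

How high is that saddle point above the bicyclic reactant? The climb comes to a 13.1 kcal/mol barrier above the minimum at the reactant end of the path, in electronic energy at B3LYP-D3(BJ)/def2-SVP in the gas phase, and beside it stands an 18.0 kcal/mol barrier above the minimum at the reactant end of the path, in electronic energy at ωB97M-V/def2-TZVP//B3LYP-D3(BJ)/def2-SVP in the gas phase.

And how far have the two breaking bonds, C2-C9 and C3-O6, come at the transition state? Early or late is judged here by the bond orders: on average the two breaking bonds have come 38% of their way at the transition state (early under 40%, late over 60%), which makes it early; the place on the way, in per cent of the stretch, is a second measure.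

Now the pairs C2 with C9 and C3 with O6 once more, on the other side of the saddle point. Here, at 97% of the stretch of the path in which the bonds change the electronic energy at B3LYP-D3(BJ)/def2-SVP in the gas phase is 28.7 kcal/mol below the minimum at the reactant end of the path, with C2-C9 at 2.38 Å (bond order 0.07), C3-O6 at 2.32 Å (0.03).

Even so, the path goes on beyond the point at 97% of that stretch: the energy there is still 28.8 kcal/mol above the minimum at the product end of the path. The step has a reaction energy of -57.5 kcal/mol between the minima at the two ends of the path, in electronic energy at B3LYP-D3(BJ)/def2-SVP in the gas phase.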